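In `C/[N:3]=[C:5](\c1ccc(F)cc1)[O:9][C:1](C)=O>>C[N:3]([C:5](c1ccc(F)cc1)=[O:9])[C:1](C)=O`, the new bond N3-C1 forms and the bond O9-C1 breaks. C1 is the carbonyl carbon of the acetyl group, and it passes from O9 to N3, the nitrogen that bears the methyl group. C5 bears the fluorophenyl ring and is bonded to both N3 and O9 on each side of the arrow. C5-O9 rises to a double bond, and C5-N3 drops to a single bond. The step drawn here, read from left to right, is a Mumm rearrangement.

Three questions stand open. How high is the saddle point between the two ends of the path? How far does that height shift from one kind of energy to the next? From which minimum is it counted?

An energy scale has to be fixed for these questions: unless something else is named, an energy here is an electronic energy at ωB97M-V/def2-TZVP on geometries from B3LYP-D3(BJ)/def2-SVP in the gas phase, and a barrier is counted from the reactant at its lowest located minimum. The bare electronic energy is the place to begin, and for this step the calculation finds a barrier in electronic energy above the reactant at its lowest located minimum at ωB97M-V/def2-TZVP//B3LYP-D3(BJ)/def2-SVP in the gas phase that comes to 19.6 kcal/mol. With the zero-point term included, the step carries a barrier in electronic energy with zero-point energy above the reactant at its lowest located minimum at ωB97M-V/def2-TZVP//B3LYP-D3(BJ)/def2-SVP in the gas phase that comes to 18.9 kcal/mol. Going from electronic energy to electronic energy with zero-point energy at B3LYP-D3(BJ)/def2-SVP in the gas phase moves the barrier, counted from the reactant at its lowest located minimum, by 0.7 kcal/mol, which counts as about the same. Thermal terms are the next stage of the count, and the step then shows a barrier in enthalpy above the reactant at its lowest located minimum at ωB97M-V/def2-TZVP//B3LYP-D3(BJ)/def2-SVP in the gas phase that comes to 18.5 kcal/mol. Free energy comes after enthalpy, and the saddle point stands at a barrier in free energy (harmonic, 1 atm) above the reactant at its lowest located minimum at ωB97M-V/def2-TZVP//B3LYP-D3(BJ)/def2-SVP in the gas phase that comes to 20.0 kcal/mol. Going from electronic energy to free energy (harmonic, 1 atm) at B3LYP-D3(BJ)/def2-SVP in the gas phase moves the barrier, counted from the reactant at its lowest located minimum, by 0.4 kcal/mol, which counts as about the same. A second treatment of the low modes is available, and it assigns the step a barrier in free energy (low modes after Grimme, 1 atm) above the reactant at its lowest located minimum at ωB97M-V/def2-TZVP//B3LYP-D3(BJ)/def2-SVP in the gas phase that comes to 19.4 kcal/mol.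

The standard state of a free energy for a dissolved species is the reference concentration to which that species is tied. On this reference, the harmonic treatment assigns the step a barrier in free energy (harmonic, 1 M) above the reactant at its lowest located minimum at ωB97M-V/def2-TZVP//B3LYP-D3(BJ)/def2-SVP in the gas phase that comes to 20.0 kcal/mol. The treatment after Grimme, on the same reference, yields a barrier in free energy (low modes after Grimme, 1 M) above the reactant at its lowest located minimum at ωB97M-V/def2-TZVP//B3LYP-D3(BJ)/def2-SVP in the gas phase that comes to 19.4 kcal/mol.

The last question concerns the zero of the count. Every barrier so far starts from the reactant at its lowest located minimum. The minimum at the reactant end of the path is a starting point of its own, and from there the calculation places the saddle point at a barrier in electronic energy above the minimum at the reactant end of the path at ωB97M-V/def2-TZVP//B3LYP-D3(BJ)/def2-SVP in the gas phase that comes to 16.5 kcal/mol.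

Where does the step lead? The path ends at the product, in which N3 carries both carbonyl groups. The step has a reaction energy of -20.7 kcal/mol in electronic energy between the minima at the two ends of the path at B3LYP-D3(BJ)/def2-SVP in the gas phase. The step has a reaction energy of -19.3 kcal/mol in electronic energy between the minima at the two ends of the path at ωB97M-V/def2-TZVP//B3LYP-D3(BJ)/def2-SVP in the gas phase.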